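The fluoro member: `F/[CH:3]=[CH:5]/[CH:1]=[CH2:2].N#C[C:8]#[C:9]C#N>>N#C[C:8]1=[C:9](C#N)[C@@H:3](F)[CH:5]=[CH:1][CH2:2]1`

The methyl member: `C/[CH:3]=[CH:5]/[CH:1]=[CH2:2].N#C[C:8]#[C:9]C#N>>C[C@H:3]1[CH:5]=[CH:1][CH2:2][C:8](C#N)=[C:9]1C#N`

The two reactions drawn here belong to one class: read from left to right, each is a Diels-Alder reaction with an alkyne as the dienophile.

Same core in both: a diene chain of four carbons running C2, C1, C5, C3, with double bonds C2-C1 and C5-C3 joined by the single bond C1-C5, and the same alkyne partner, whose triple-bonded carbons C8 and C9 each carry a cyano group. C2 is the unsubstituted methylene end of the diene. Two bonds form, C2-C8 and C3-C9, and no atom leaves either molecule. Reading the drawings across the arrow, C2-C1 drops to a single bond, C5-C3 drops to a single bond, C1-C5 rises to a double bond, and C8-C9 goes from triple to double.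

The one change is the group on C3: a fluorine atom in the fluoro member, a methyl group in the methyl member. It sits directly on a reacting atom, the diene carbon that forms C3-C9.

Products: a six-membered carbon ring, going round C3, C5, C1, C2, C8, C9, with ring double bonds C1-C5 and C8-C9. C2 is now a ring methylene, C3 holds one hydrogen plus the varied group, and the two cyano groups stay on C8 and C9.

At 1.0 kcal/mol or less a gap counts as too close to call; the numbers compared are electronic energies at B3LYP-D3(BJ)/def2-SVP; either member's barrier starts from the separated molecules; the energies in both media rest on the geometries optimised in the gas phase.

The fluoro member's barrier stands at 11.3 kcal/mol and the methyl member's at 8.7 kcal/mol in the gas phase, a gap of 2.6 kcal/mol with the methyl member as the lower.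

In a conductor-like polarizable continuum model of acetonitrile the calculation gives 8.0 kcal/mol for the fluoro member and 6.2 kcal/mol for the methyl member: the methyl member has the lower barrier, by 1.8 kcal/mol.

Between the gas phase and the conductor-like model of acetonitrile the two barriers move by -3.3 kcal/mol (the fluoro member) and -2.5 kcal/mol (the methyl member); taken as the methyl member's barrier less the fluoro member's, the gap is -2.6 kcal/mol in the gas phase and -1.8 kcal/mol in the conductor-like model of acetonitrile, a move of 0.8 kcal/mol.

Across 89 counted pairs of 121 reactions in this class, the median size of a barrier's move is 0.9 kcal/mol, that of a gap's move 0.4 kcal/mol; 0.9 kcal/mol or less is the move of eight gaps in ten; among the 55 pairs with a called gap in the gas phase the order is the same in the conductor-like model of acetonitrile for 51, the other way round for none and too close to call for 4; the count takes in this pair too.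

When a further pair of the class is taken up, take the gap in the gas phase as the estimate of the gap in the conductor-like model of acetonitrile, usually to within 0.9 kcal/mol; the barriers themselves move at least twice as far: 0.9 kcal/mol in the median against 0.4 kcal/mol; these numbers leave aside how near the continuum model comes to the truth.

Worked on this pair: a move of 0.8 kcal/mol, within the allowance of 0.9 kcal/mol; and the order stands: the lower barrier is the methyl member's in the gas phase and in the conductor-like model of acetonitrile.

How often such an estimate holds was counted on some computed cases of the class; for further cases it may hold less often.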